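I begin with the drawing: `C[C:7]1=[CH:5][C@H:8](c2ccccc2)[N:2]=[N:9][CH2:1]1>>C[C:7](/[CH:5]=[CH:8]\c1ccccc1)=[CH2:1].[N:2]#[N:9]`. The left side is a six-membered ring. Two nitrogens sit side by side in it, N2 and N9, joined by a double bond. C8, attached to N2, carries a phenyl group and one hydrogen, and it is a stereocentre. C1, attached to N9, is a plain methylene. C7, the neighbour of C1, carries a methyl group, and a ring double bond joins it to C5, which bears one hydrogen and links back to C8. So the two carbons holding the nitrogens differ: one has the phenyl group, the other has hydrogens alone.

On the right side the nitrogens have left as a free molecule and the carbon chain lies open. C8-N2 breaks and C1-N9 breaks. C8-C5 rises to a double bond, C7-C1 rises to a double bond, N2-N9 rises to a triple bond, and C5-C7 drops to a single bond. The methyl group stays on C7 and the phenyl group stays on C8.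

As drawn, from left to right, this step is a retro-Diels-Alder loss of dinitrogen from a 3,6-dihydropyridazine to a diene.

Anyone planning to handle this ring wants a barrier. How high is it? How far does that figure move when the same structures are scored by other methods? How far does it move once a solvent model surrounds them? And where does the step end up in energy?

For what comes now, the level is ωB97M-V/def2-TZVP//B3LYP-D3(BJ)/def2-SVP in the gas phase and the energies are given in electronic energy, unless something else is named; a barrier is counted from the reactant at its lowest located minimum. On that footing the ring faces a barrier of 14.8 kcal/mol in electronic energy above the reactant at its lowest located minimum at ωB97M-V/def2-TZVP//B3LYP-D3(BJ)/def2-SVP in the gas phase.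

One saddle point can carry several figures, all of them correct. Now to the other methods, where keeping the structures of the saddle point and of the minima on both sides as B3LYP-D3(BJ)/def2-SVP gave them, the barrier in electronic energy above the reactant at its lowest located minimum in the gas phase is 10.3 kcal/mol at B3LYP-D3(BJ)/def2-SVP, 9.4 kcal/mol at B3LYP-D3(BJ)/6-31G(d), 13.3 kcal/mol at PBE0-D3(BJ)/def2-TZVP, 15.3 kcal/mol at ωB97X-D/6-311+G(d,p) and 14.8 kcal/mol at ωB97M-V/def2-TZVP.

Each of these can also be read against the method that produced the structures. For the smallest basis here, set against B3LYP-D3(BJ)/def2-SVP, B3LYP-D3(BJ)/6-31G(d)//B3LYP-D3(BJ)/def2-SVP moves the barrier, counted from the reactant at its lowest located minimum, by 0.9 kcal/mol, which counts as about the same, both in electronic energy in the gas phase. Next, set against B3LYP-D3(BJ)/def2-SVP, PBE0-D3(BJ)/def2-TZVP//B3LYP-D3(BJ)/def2-SVP raises the barrier, counted from the reactant at its lowest located minimum, by 3.0 kcal/mol, both in electronic energy in the gas phase. Likewise, set against B3LYP-D3(BJ)/def2-SVP, ωB97X-D/6-311+G(d,p)//B3LYP-D3(BJ)/def2-SVP raises the barrier, counted from the reactant at its lowest located minimum, by 5.0 kcal/mol, both in electronic energy in the gas phase.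

Solvent is the remaining question for anyone choosing a reaction medium. For the first solvent, going from the gas phase to a conductor-like polarizable continuum model of acetonitrile at B3LYP-D3(BJ)/def2-SVP, in electronic energy, raises the barrier, counted from the reactant at its lowest located minimum, by 2.3 kcal/mol. With the other model of that solvent, going from the gas phase to the SMD (solvation model based on density) continuum model of acetonitrile at B3LYP-D3(BJ)/def2-SVP, in electronic energy, raises the barrier, counted from the reactant at its lowest located minimum, by 3.0 kcal/mol. Turning to the second solvent, going from the gas phase to a conductor-like polarizable continuum model of toluene at B3LYP-D3(BJ)/def2-SVP, in electronic energy, raises the barrier, counted from the reactant at its lowest located minimum, by 1.3 kcal/mol. And with its other model, going from the gas phase to the SMD (solvation model based on density) continuum model of toluene at B3LYP-D3(BJ)/def2-SVP, in electronic energy, raises the barrier, counted from the reactant at its lowest located minimum, by 1.6 kcal/mol.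

That leaves the far end of the path, with the open chain and the free dinitrogen.

The step ends with a reaction energy in electronic energy between the minima at the two ends of the path at B3LYP-D3(BJ)/def2-SVP in the gas phase that comes to -32.0 kcal/mol.

It also ends with a reaction energy in electronic energy between the minima at the two ends of the path at ωB97M-V/def2-TZVP//B3LYP-D3(BJ)/def2-SVP in the gas phase that comes to -35.8 kcal/mol.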